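`COC[C:9](COC)([C:8](=[O:5])[O-:7])[N+:3](=O)[O-]`

C9 bears four groups: two methoxymethyl groups, the nitro group through N3, and the carboxylate group through C8. As drawn, O7 carries the negative charge of the carboxylate group, and N3 carries a positive charge. Nothing else is attached to C9, and the two ether oxygens lie outside the reacting atoms.

The reaction as drawn is `COC[C:9](COC)([C:8](=[O:5])[O-:7])[N+:3](=O)[O-]>>COC[C:9](COC)=[N+:3]([O-])[O-].[C:8](=[O:5])=[O:7]`.

As drawn, from left to right, this step is a loss of carbon dioxide from a nitroacetate anion.

Reading the two sides against each other settles what must change. C8-C9 breaks, and C8 leaves with both of its oxygens as carbon dioxide. O7-C8 rises to a double bond. C9-N3 rises to a double bond too, and N3 ends up bearing two negatively charged oxygens. The overall charge of minus one stays with the nitrogen fragment.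

How high is the saddle point between these two ends? An energy needs its terms named first. Unless something else is named, barriers are counted from the reactant at its lowest located minimum and given in electronic energy, in a conductor-like polarizable continuum model of water, at ωB97M-V/def2-TZVP//B3LYP-D3(BJ)/ma-def2-SVP (with p functions on hydrogen); the geometries were optimised in that medium too. This step has a 16.0 kcal/mol barrier in electronic energy above the reactant at its lowest located minimum at ωB97M-V/def2-TZVP//B3LYP-D3(BJ)/ma-def2-SVP (with p functions on hydrogen) in a conductor-like polarizable continuum model of water.

From where else can the climb be counted? The reactant end of the path is a minimum too, and it serves as a starting point of its own. That end gives a 15.3 kcal/mol barrier in electronic energy above the minimum at the reactant end of the path at ωB97M-V/def2-TZVP//B3LYP-D3(BJ)/ma-def2-SVP (with p functions on hydrogen) in a conductor-like polarizable continuum model of water.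

What becomes of the barrier when the geometries stay as they are and the level of theory changes? On the geometries optimised at B3LYP-D3(BJ)/ma-def2-SVP (with p functions on hydrogen), the saddle point's and those of the minima on both sides, the barrier in electronic energy above the reactant at its lowest located minimum in a conductor-like polarizable continuum model of water comes to 11.6 kcal/mol at B3LYP-D3(BJ)/ma-def2-SVP (with p functions on hydrogen), 9.7 kcal/mol at B3LYP-D3(BJ)/def2-TZVP, 14.3 kcal/mol at M06-2X/def2-TZVP, 14.6 kcal/mol at ωB97X-D/def2-TZVP and 16.0 kcal/mol at ωB97M-V/def2-TZVP.

Where does the step lead? Beyond the saddle point stand `COCC(COC)=[N+]([O-])[O-]` and `O=C=O`. The step ends with a 7.0 kcal/mol reaction energy in electronic energy between the minima at the two ends of the path at ωB97M-V/def2-TZVP//B3LYP-D3(BJ)/ma-def2-SVP (with p functions on hydrogen) in a conductor-like polarizable continuum model of water. The geometry's own level yields a 4.7 kcal/mol reaction energy in electronic energy between the minima at the two ends of the path at B3LYP-D3(BJ)/ma-def2-SVP (with p functions on hydrogen) in a conductor-like polarizable continuum model of water.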